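The forecaster saw the drawn reaction, `N[NH:3][C:7](=[O:6])[CH2:1][CH:4]=O>>[O:6]=[C:7]=[CH2:1].N[NH:3][CH:4]=O`, and the list of bonds that change. It saw no energy, no length and no bond order from any calculation.

What do the structures alone say? In `N[NH:3][C:7](=[O:6])[CH2:1][CH:4]=O` the nitrogen N3 is bonded to the acyl carbon C7, C7 to the methylene carbon C1, and C1 to the aldehyde carbon C4. On the product side N3 sits on C4 in `N[NH:3][CH:4]=O`, and C7 and C1 leave as `[CH2:1]=[C:7]=[O:6]`. So N3-C4 forms, while C1-C4 breaks and N3-C7 breaks. The atoms N3, C7, C1 and C4 make up a ring of four atoms at the transition state.

How high should the climb be? The forecaster reasoned that a four-membered array would give poor orbital overlap and hence a costly passage. It thought that the lone pair on N3 could attack the aldehyde carbon as a nucleophile, and that the neighbouring amino group would sharpen that attack. It also expected the cleavage of the amide bond and the making of a cumulene from a saturated carbon to be costly.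

What of the geometry? The forecaster argued that the nitrogen should already be bonded to C4 in good part, since C1-C4 could only then let go. It pictured the amide bond as clearly stretched and weakened but not yet severed. All changes were expected to go on side by side, so the forecaster judged the transition state to be central.

Now the calculation. For the course of the reaction, the path runs in one stage. The saddle point shows 1.68 Å for N3-C4 and 2.07 Å for C1-C4 and 1.56 Å for N3-C7 at the transition state. For reference, the calculation gives N3-C7 at 1.36 Å at the reactant end of the path and C1-C4 at 1.51 Å, and it gives N3-C4 at 1.36 Å at the product end of the path.

How far have the bonds changed? A word on definitions: the bond orders are of Wiberg's kind, in the IAO basis and the charges are IAO charges, at B3LYP-D3(BJ)/def2-SVP. By that count, on average the three forming and breaking bonds stand at 48% of their change in bond order at the transition state. The calculation also gives a synchronicity of 0.89 at the transition state.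

How high is the saddle point? As a convention, barriers are counted from the minimum at the reactant end of the path; unless something else is named they are given in electronic energy, in the gas phase, at ωB97M-V/def2-TZVP//B3LYP-D3(BJ)/def2-SVP. The calculation gives a barrier of 57.0 kcal/mol in electronic energy above the minimum at the reactant end of the path at ωB97M-V/def2-TZVP//B3LYP-D3(BJ)/def2-SVP in the gas phase. For the whole step it gives a reaction energy of 23.3 kcal/mol in electronic energy between the minima at the two ends of the path at ωB97M-V/def2-TZVP//B3LYP-D3(BJ)/def2-SVP in the gas phase.

The verdicts come item by item. On the energy: the blind forecast of 45.0 kcal/mol for the barrier in electronic energy above the minimum at the reactant end of the path at ωB97M-V/def2-TZVP//B3LYP-D3(BJ)/def2-SVP in the gas phase came out 12.0 kcal/mol too low. On the new bond: the blind forecast of 1.70 Å for N3-C4 at the transition state came out 0.02 Å too long, which counts as a hit. On the amide bond: the forecast of 1.90 Å for N3-C7 came out 0.34 Å too long. On the place of the saddle point along the path: the blind forecast that the transition state would be central holds: this is a central transition state.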